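`F/[CH:8]=[CH:4]/[CH:2]=[CH2:6].O=C1N(C2CC2)C(=O)[CH:9]=[CH:3]1`

Let us draw the ring in which the bonds change: C6, C2, C4, C8, C9, C3, and back to C6. At the saddle point these reacting atoms form a ring of six, and the approach is endo. Four of the atoms come from the diene `F/[CH:8]=[CH:4]/[CH:2]=[CH2:6]`, where the fluorine stands on C8 and C6 is the methylene end. The other two, C9 and C3, are the alkene carbons of the maleimide `O=C1N(C2CC2)C(=O)[CH:9]=[CH:3]1`, each next to a carbonyl group, with a cyclopropyl group on the nitrogen.

Now we read the changes off the drawing. C6-C3 forms and C8-C9 forms. C6-C2 drops to a single bond, C4-C8 drops to a single bond, and C3-C9 drops to a single bond. C2-C4 rises to a double bond. What comes out is `O=C1N(C2CC2)C(=O)[C@@H:9]2[C@H:8](F)[CH:4]=[CH:2][CH2:6][C@H:3]12`, a new cyclohexene fused to the imide ring, with the fluorine still on C8 beside the ring junction at C9.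

The saddle point and the minima on both sides were optimised at B3LYP-D3(BJ)/def2-SVP, and every other level we write on the board is a single point on those structures. So here is what stays open. How high is the barrier at the level of the geometries? What does each of the other levels make of it? How large is the distance between their answers, and which way does each one go? And what about the reaction energy?

We settle the convention now: unless something else is named, an energy here is an electronic energy at B3LYP-D3(BJ)/def2-SVP in the gas phase, and a barrier is counted from the separated molecules.

We begin with the barriers, going through the levels by name. Our starting number is a barrier in electronic energy above the separated molecules at B3LYP-D3(BJ)/def2-SVP in the gas phase that comes to 5.6 kcal/mol. Under it we write a barrier in electronic energy above the separated molecules at B3LYP/def2-SVP//B3LYP-D3(BJ)/def2-SVP in the gas phase that comes to 17.4 kcal/mol. Next on the board is a barrier in electronic energy above the separated molecules at M06-2X/6-31G(d)//B3LYP-D3(BJ)/def2-SVP in the gas phase that comes to 8.1 kcal/mol. Then the calculation gives a barrier in electronic energy above the separated molecules at ωB97M-V/def2-TZVP//B3LYP-D3(BJ)/def2-SVP in the gas phase that comes to 12.5 kcal/mol. The final entry in this column is a barrier in electronic energy above the separated molecules at ωB97X-D/def2-TZVP//B3LYP-D3(BJ)/def2-SVP in the gas phase that comes to 14.3 kcal/mol.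

The reaction energies get a column of their own, in the same order of levels. We write a -48.4 kcal/mol reaction energy in electronic energy between the separate, relaxed molecules of the two sides at B3LYP-D3(BJ)/def2-SVP in the gas phase. Beside it stands a -39.7 kcal/mol reaction energy in electronic energy between the separate, relaxed molecules of the two sides at B3LYP/def2-SVP//B3LYP-D3(BJ)/def2-SVP in the gas phase. Then we have a -52.9 kcal/mol reaction energy in electronic energy between the separate, relaxed molecules of the two sides at M06-2X/6-31G(d)//B3LYP-D3(BJ)/def2-SVP in the gas phase. After that we note a -49.3 kcal/mol reaction energy in electronic energy between the separate, relaxed molecules of the two sides at ωB97M-V/def2-TZVP//B3LYP-D3(BJ)/def2-SVP in the gas phase. The column closes with a -47.4 kcal/mol reaction energy in electronic energy between the separate, relaxed molecules of the two sides at ωB97X-D/def2-TZVP//B3LYP-D3(BJ)/def2-SVP in the gas phase.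

Now the shifts of the barrier against the level of the geometries, again in that order. Going from B3LYP-D3(BJ)/def2-SVP to B3LYP/def2-SVP//B3LYP-D3(BJ)/def2-SVP, in electronic energy in the gas phase, raises the barrier, counted from the separated molecules, by 11.8 kcal/mol. Going from B3LYP-D3(BJ)/def2-SVP to M06-2X/6-31G(d)//B3LYP-D3(BJ)/def2-SVP, in electronic energy in the gas phase, raises the barrier, counted from the separated molecules, by 2.5 kcal/mol. Going from B3LYP-D3(BJ)/def2-SVP to ωB97M-V/def2-TZVP//B3LYP-D3(BJ)/def2-SVP, in electronic energy in the gas phase, raises the barrier, counted from the separated molecules, by 6.9 kcal/mol. Going from B3LYP-D3(BJ)/def2-SVP to ωB97X-D/def2-TZVP//B3LYP-D3(BJ)/def2-SVP, in electronic energy in the gas phase, raises the barrier, counted from the separated molecules, by 8.7 kcal/mol.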